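How high is the barrier of this step, `Brc1c(c(cc([CH:11]=[O:8])c1OCc1cc(ccc1Br)N(C)C)Br)OC.C1[C@H]([N:5](CC1)/[CH:3]=[CH:2]/C)[C:1]([OH:6])=O>>c1(Br)c(OC)c(c(OCc2c(Br)ccc(N(C)C)c2)c([C@@H:11]([C@H:2](C)/[CH:3]=[N+:5]2\CCC[C@H]2[C:1](=O)[O-:6])[OH:8])c1)Br`, and what lengths do the changing bonds have at its transition state?

On first seeing the structures the forecaster thought that C2 of the enamine should attack C11 while the acid on the proline ring delivered H6 to O8.

Before we go on, read what is drawn. The substrate carries an aldehyde group, with C11 doubly bonded to O8. The propanal proline enamine has a double bond between C2 and C3, C3 is attached to the ring nitrogen N5, and the ring carries the acid group with H6 on O6. In the product C11-C2 is a new bond and the former H6 sits on O8, so H6-O6 is lost. C3-C2 turns into a single bond, N5-C3 rises to a double bond, and C11-O8 becomes single. N5 bears a positive charge in the product and O6 a negative one.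

The change drawn is an addition of a proline enamine to an aldehyde.

Now back to the forecaster. The forecaster reasoned that charge separation should be poorly stabilized in the gas phase. It reasoned that O8 would become a strong base once C11-C2 had partly formed, and that this base would pull H6 across. The forecaster expected H6 to sit closer to O8 than to O6, or to be roughly shared with a slight bias towards O8. It argued that C11-C2 should be fairly short for an addition because substantial bond formation would be needed to make O8 basic enough to take the proton. The forecaster judged that the acid would activate the aldehyde efficiently. It expected charge separation to cost energy in the gas phase, and it assumed that the two partners would sit together in a reasonably stabilized arrangement.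

Now to the calculation. Both energies and geometries stem from a neural network potential, OrbMol v2. For the energies, the measure is gas-phase electronic energy, from the complex of the two partners.

Take the height first. This step has a barrier that comes to 12.5 kcal/mol. The blind guess of 12.0 kcal/mol for the barrier came out 0.5 kcal/mol too low. The step comes with a reaction energy of -2.7 kcal/mol from start to end of the path. One conformer and arrangement of the partners was followed, and a lower one is not ruled out.

Next, the bonds themselves. Bond orders are of Wiberg's kind, computed with GFN2-xTB. Around the enamine carbons and nitrogen the saddle point has C3-C2 with a bond order of 1.33 in the transition state and N5-C3 with a bond order of 1.42. The aldehyde and acid groups show C11-O8 with a bond order of 1.38 and O6-C1 with a bond order of 1.27.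

The new carbon-carbon bond comes next, with C11-C2 with a bond order of 0.43. The product has C11-C2 of length 1.57 Å in the path's last minimum, and the saddle point has C11-C2 measuring 1.98 Å in the transition state. The forecast of 2.00 Å for C11-C2 came out 0.02 Å too long.

That leaves the proton. On the oxygen that gives it up, the saddle point has H6-O6 with a bond order of 0.59. On the oxygen that receives it, the saddle point has O8-H6 with a bond order of 0.24. The reactant shows H6-O6 at 0.98 Å at the reactant end of the path, and the product shows O8-H6 measuring 0.99 Å at the path's product end. O8-H6 at the transition state, 1.37 Å, is longer than H6-O6, 1.08 Å. The forecaster's guess that H6 would sit closer to O8 than to O6 did not hold. The blind guess of 1.20 Å for O8-H6 at the saddle point proved 0.17 Å too short. The potential was trained to match ωB97M-V/def2-TZVPD. To match DFT on similar steps, the energy of the saddle point was lowered by three tenths of a kcal/mol. Electronic energies hold no zero-point energy, and a hydrogen moves in this step.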